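Notes to self on this step. The forecaster had the structures, the bonds that change, the level, the medium and what was asked, and no number of the calculation.

The step as drawn is `[CH2:6]=[O+:2][O-:5].CC(=O)N[C:1](C)=[CH2:4]>>CC(=O)N[C@@:1]1(C)[O:5][O:2][CH2:6][CH2:4]1`. As drawn, from left to right, this step is a 1,3-dipolar cycloaddition of a carbonyl oxide to an alkene. Partner A is `[CH2:6]=[O+:2][O-:5]`, which bears O2, O5 and C6, and partner B is `[CH2:4]=[C:1](C)NC(C)=O`, which bears C1 and C4.

Reading the drawing first. O2 stands in the middle of partner A, bonded to both C6 and O5; it carries the formal plus charge and O5 the formal minus charge. C1 and C4 are the two alkene carbons, with C4 as the methylene end. C1 carries the methyl group and the amide nitrogen. Two bonds form, C6-C4 and O5-C1. C6-O2 and C4-C1 each drop to a single bond. O2 and O5 stay bonded to each other throughout. The product is a five-membered ring with two adjacent oxygens, and the carbon bearing the methyl group and the amide nitrogen is now a stereocentre.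

From there the forecaster reasoned that C6 would be the electrophilic end of partner A and O5 its nucleophilic end. It reasoned that the nitrogen lone pair would push electron density onto C4 and would leave C1 able to bear positive charge. Both partners should be polarized in complementary directions, so the forecaster expected a low barrier above the complex of the two partners. The forecaster argued that the match between an enamine-like carbon and the carbon of partner A should bring that barrier down. The forecaster pictured C6-C4 as the bond that would be well advanced at the transition state. It expected O5 to stay far from C1, since C1 should become electrophilic only as C4 gave electron density to C6. The forecaster concluded that a low barrier and one long bond would put the transition state early, closer to the complex than to the ring.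

Now the computed structures. The saddle point of this step has a single imaginary frequency of 175i cm-1. How long are the two new contacts there? Take the carbon-carbon contact: the optimised structure has a C6-C4 distance of 2.41 Å at the transition state. The forecast of 2.05 Å for C6-C4 is 0.36 Å shorter than the calculated value. For scale, the ring in the product has a C6-C4 distance of 1.54 Å at the product end of the path.

The oxygen-carbon contact is the other one to check, and the same structure has an O5-C1 distance of 2.66 Å at the transition state. The forecast of 2.55 Å for O5-C1 is 0.11 Å shorter than the calculated value and counts as a hit. In the product ring the calculation has an O5-C1 distance of 1.43 Å at the product end of the path.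

Lengths alone leave open how much of each bond exists at the saddle point, and bond orders are the next thing to read. Bond orders are Wiberg bond orders in the IAO basis and charges are IAO charges, at B3LYP-D3(BJ)/def2-SVP. The two forming bonds show a bond order of 0.22 for C6-C4 at the transition state and a bond order of 0.09 for O5-C1. The two drawn double bonds stand at a bond order of 1.45 for C6-O2 and a bond order of 1.62 for C4-C1. Written as progress, C6-C4 stands at 19% of its change in bond order, and O5-C1 stands at 9% of its change in bond order. The two forming bonds have made 14% of their change in bond order on average, and the calculation has a synchronicity of 0.66 at the transition state. The blind forecast that the transition state would be early holds: the transition state is early.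

Then the motion across the saddle point: of the stretching of the two forming bonds in the imaginary mode, C6-C4 makes up 76%. Of the stretching of the two forming bonds in the imaginary mode, O5-C1 makes up 24%.

What about the frontier orbitals? Partner A has the HOMO of partner A at -6.7 eV at B3LYP-D3(BJ)/def2-SVP and the LUMO of partner A at -2.6 eV at B3LYP-D3(BJ)/def2-SVP. Partner B has the HOMO of partner B at -6.1 eV at B3LYP-D3(BJ)/def2-SVP and the LUMO of partner B at -0.1 eV at B3LYP-D3(BJ)/def2-SVP. Which pairing is the narrow one? The gap from the HOMO of partner A to the LUMO of partner B at B3LYP-D3(BJ)/def2-SVP, 6.6 eV, is larger than the gap from the HOMO of partner B to the LUMO of partner A at B3LYP-D3(BJ)/def2-SVP, 3.6 eV. And how much charge has crossed between the two molecules at the saddle point? Here partner B has given up 0.15 e of charge at the transition state, and partner A has taken up 0.15 e of charge at the transition state.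

Energies come at the end of these notes. Energies are given in electronic energy at ωB97M-V/def2-TZVP//B3LYP-D3(BJ)/def2-SVP in the gas phase, unless something else is named, and a barrier is counted from the complex of the two partners. For the whole step, the calculation has a reaction energy of -61.8 kcal/mol in electronic energy between the minima at the two ends of the path at ωB97M-V/def2-TZVP//B3LYP-D3(BJ)/def2-SVP in the gas phase.

Two checks on the medium before the final number. With acetonitrile, going from the gas phase to the SMD (solvation model based on density) continuum model of acetonitrile at B3LYP-D3(BJ)/def2-SVP, in electronic energy, moves the barrier, counted from the complex of the two partners, by 0.5 kcal/mol, which counts as about the same. With toluene, going from the gas phase to the SMD (solvation model based on density) continuum model of toluene at B3LYP-D3(BJ)/def2-SVP, in electronic energy, moves the barrier, counted from the complex of the two partners, by 0.4 kcal/mol, which counts as about the same.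

Now the climb itself: the barrier in electronic energy above the complex of the two partners in the gas phase, always with the saddle point and the minima on both sides as optimised at B3LYP-D3(BJ)/def2-SVP, comes to 1.7 kcal/mol at B3LYP-D3(BJ)/def2-SVP, 1.7 kcal/mol at B3LYP-D3(BJ)/def2-TZVP, 2.5 kcal/mol at M06-2X/6-311+G(d,p), 2.8 kcal/mol at ωB97X-D/def2-SVP and 2.3 kcal/mol at ωB97M-V/def2-TZVP. The blind forecast of 4.5 kcal/mol for the barrier in electronic energy above the complex of the two partners at ωB97M-V/def2-TZVP//B3LYP-D3(BJ)/def2-SVP in the gas phase lies 2.2 kcal/mol over the calculated value.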